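Let us start with what you can read straight off the two molecules. The first is `CC(=O)[C:8](C)=[N+:7]=[N-:2]`. Its C8 carries a methyl group and an acetyl group, and it is joined to N7, which bears the formal positive charge; the end atom N2 bears the formal negative one. The second molecule is `FC(F)(F)[C:4]#[CH:3]`. Here C4 holds the trifluoromethyl group, while C3 holds nothing but a hydrogen. What has to happen to reach `CC(=O)[C@:8]1(C)[N:7]=[N:2][CH:3]=[C:4]1C(F)(F)F`? C8-C4 forms and N2-C3 forms, and these are the two new bonds of the step. The ring closes through C8, N7, N2, C3 and C4, and the reacting atoms make a ring of five at the transition state. In the drawn product C8-N7 drops to a single bond, and C4-C3 drops to a double bond. The carbon that carries the trifluoromethyl group ends up next to the carbon that carries methyl and acetyl.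

Now you ask: how high is the barrier? That is one question with several correct answers. From where do you count? With which method do you evaluate the same geometries? In which medium? Before any energy we fix a convention: the level is ωB97M-V/def2-TZVP//B3LYP-D3(BJ)/def2-SVP in the gas phase and the energies are given in electronic energy, unless something else is named; a barrier is counted from the separated molecules.

Under that convention the climb to the saddle point comes out as a barrier of 13.3 kcal/mol in electronic energy above the separated molecules at ωB97M-V/def2-TZVP//B3LYP-D3(BJ)/def2-SVP in the gas phase.

What about the starting point? Is there a second place from which you can count? There is, and for the same saddle point the calculation finds a barrier of 17.6 kcal/mol in electronic energy above the complex of the two partners at ωB97M-V/def2-TZVP//B3LYP-D3(BJ)/def2-SVP in the gas phase. How far apart do the two zeros lie at the level that supplied the geometries? In the calculation, counted from the complex of the two partners the barrier in electronic energy at B3LYP-D3(BJ)/def2-SVP in the gas phase is 6.7 kcal/mol higher than counted from the separated molecules. The depth of the complex is no sharp number here: in a double-zeta basis close partners borrow each other's basis functions, and that lowers both the complex and the transition state by a few kcal/mol against the separated molecules.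

Next, hold every structure fixed and change only the method. What does each one return? Side by side, keeping the structures of the saddle point and of the minima on both sides as B3LYP-D3(BJ)/def2-SVP gave them, the barrier in electronic energy above the separated molecules in the gas phase is 9.0 kcal/mol at B3LYP-D3(BJ)/def2-SVP, 15.1 kcal/mol at M06-2X/def2-TZVP, 8.6 kcal/mol at PBE0-D3(BJ)/def2-SVP, 12.6 kcal/mol at PBE0-D3(BJ)/def2-TZVP and 13.3 kcal/mol at ωB97M-V/def2-TZVP. You can also read each against the geometry's own level. First, set against B3LYP-D3(BJ)/def2-SVP, M06-2X/def2-TZVP//B3LYP-D3(BJ)/def2-SVP raises the barrier, counted from the separated molecules, by 6.1 kcal/mol, both in electronic energy in the gas phase. Then, set against B3LYP-D3(BJ)/def2-SVP, PBE0-D3(BJ)/def2-TZVP//B3LYP-D3(BJ)/def2-SVP raises the barrier, counted from the separated molecules, by 3.6 kcal/mol, both in electronic energy in the gas phase. With the double-zeta basis kept, set against B3LYP-D3(BJ)/def2-SVP, PBE0-D3(BJ)/def2-SVP//B3LYP-D3(BJ)/def2-SVP moves the barrier, counted from the separated molecules, by 0.4 kcal/mol, which counts as about the same, both in electronic energy in the gas phase.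

Last comes the medium, with two continuum models each for two solvents. For acetonitrile, going from the gas phase to a conductor-like polarizable continuum model of acetonitrile at B3LYP-D3(BJ)/def2-SVP, in electronic energy, raises the barrier, counted from the separated molecules, by 1.7 kcal/mol. With the other model of the same solvent, going from the gas phase to the SMD (solvation model based on density) continuum model of acetonitrile at B3LYP-D3(BJ)/def2-SVP, in electronic energy, moves the barrier, counted from the separated molecules, by 0.8 kcal/mol, which counts as about the same. And toluene? There, going from the gas phase to a conductor-like polarizable continuum model of toluene at B3LYP-D3(BJ)/def2-SVP, in electronic energy, moves the barrier, counted from the separated molecules, by 0.9 kcal/mol, which counts as about the same, and going from the gas phase to the SMD (solvation model based on density) continuum model of toluene at B3LYP-D3(BJ)/def2-SVP, in electronic energy, moves the barrier, counted from the separated molecules, by 0.6 kcal/mol, which counts as about the same.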